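`Cc1c(-c2cccc(O)c2)nc(NC(=O)C2([c:2]3[cH:6][c:3]4c(OCO4)cc3)CC2)s1.[CH3:8]`

The forecaster looked at the two structures and thought first of one ring carbon, C6, and of what a new bond there would cost the ring.

The reaction as drawn is `Cc1c(-c2cccc(O)c2)nc(NC(=O)C2([c:2]3[cH:6][c:3]4c(OCO4)cc3)CC2)s1.[CH3:8]>>N(c1nc(c(s1)C)-c1cc(ccc1)O)C(C1([C:2]2[C@H:6]([CH3:8])[C:3]3C(=CC=2)OCO3)CC1)=O`. The change drawn is an attack of a small carbon radical at a ring carbon of a six-membered aromatic ring. The methyl radical carbon is C8. The ring carbon C6 bears a hydrogen and stands between C2 and C3. C2 carries a carbon of the cyclopropane ring, and C3 carries an oxygen of the five-membered ring. One bond forms, C6-C8.

What does the ring pay for that bond? The forecaster reasoned that the new bond would take the ring out of its aromatic state. It concluded that the step should have a real barrier.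

What could soften that price? The forecaster argued that the new radical would spread over the positions ortho and para to C6. It thought that oxygen lone pairs at one of these positions would stabilise the adduct and lower the barrier a little. The methyl radical was expected to be close to neutral in polarity, so the ring should offer little polar help.

Does the large group next to C6 matter? The forecaster reasoned that the cyclopropyl amide group would add a mild penalty. It thought that dispersion attraction between the methyl radical and the large substrate would offset part of that penalty and lower the electronic energy of the transition state.

What should the forming bond look like? The forecaster judged that the new carbon-carbon bond would be strong enough to offset much of the lost stabilisation. It concluded that the transition state should be early and the forming bond long.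

How high is the barrier, then? Barriers start from the isolated molecules, as gas-phase electronic energy. The neural network potential OrbMol v2 produced the structures and energies. The computation returns a 10.1 kcal/mol barrier. The blind guess of 8.0 kcal/mol for the barrier turned out 2.1 kcal/mol too low. A single initial conformer lies behind the barrier.

What does the step yield overall? The drawn step comes with a -13.1 kcal/mol reaction energy, between the separated, relaxed molecules of the two sides.

How long are the two ring bonds on C6? The computed geometries have C3-C6 at 1.37 Å at the reactant end of the path and C2-C6 at 1.40 Å in the path's first minimum. Beside these stand C3-C6 at 1.40 Å at the transition state and C2-C6 at 1.43 Å at the transition state. The third pair is C3-C6 at 1.48 Å at the path's product end and C2-C6 at 1.52 Å in the path's last minimum.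

And the new bond itself? The calculation yields C6-C8 at 1.55 Å at the end of the path and C6-C8 at 2.17 Å in the transition state. The guess of 2.28 Å for C6-C8 came out 0.11 Å too long. The potential was trained to match ωB97M-V/def2-TZVPD. A shift fitted to DFT on steps of this kind raised the energy of the separated reactants by four tenths of a kcal/mol.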